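Groups on the reacting atoms, straight from the drawing of `CC[C:6](C)=[N+:7]=[N-:1].C[C:9]#[C:2]c1ccoc1>>CC[C@@:6]1(C)[N:7]=[N:1][C:9](C)=[C:2]1c1ccoc1`: C6 carries a methyl and an ethyl group, C9 a methyl group, and C2 a furan ring, joined through a ring carbon that has no bond to the ring oxygen. As drawn, from left to right, this step is a 1,3-dipolar cycloaddition of a diazo compound to an alkyne. The diazo compound `CC[C:6](C)=[N+:7]=[N-:1]` has the chain C6, N7, N1 drawn with two double bonds, a formal plus charge on N7 and a formal minus charge on N1. The alkyne `C[C:9]#[C:2]c1ccoc1` has different groups at its two ends, and neither C2 nor C9 bears a hydrogen; C6 bears none either. Two bonds form: C6-C2, joining the diazo carbon to the furan-bearing end of the alkyne, and N1-C9, joining the terminal nitrogen to the methyl-bearing end. C6-N7 drops to a single bond, and C2-C9 drops to a double bond. In `CC[C@@:6]1(C)[N:7]=[N:1][C:9](C)=[C:2]1c1ccoc1` a five-membered ring runs C6, N7, N1, C9, C2, with no formal charges, and C6 is a stereocentre with four single bonds. Every barrier here is an electronic energy at B3LYP-D3(BJ)/def2-SVP; the zero of every barrier is the separated molecules; no structure was relaxed in a solvent model: each such model acts on the gas-phase geometries as they are. In the gas phase this step's barrier is 9.6 kcal/mol; in a conductor-like polarizable continuum model of toluene it is 10.7 kcal/mol, a shift of +1.1 kcal/mol with the change of medium. In the class as counted, 739 steps, this change of medium moves the barrier by +1.0 kcal/mol in the median; +0.1 kcal/mol to +1.7 kcal/mol covers eight of ten steps; this step is one of the counted; it lies within that span. If a further step of this class is in question, its barrier in the gas phase plus 1.0 kcal/mol stands for the one in the conductor-like model of toluene, plus or minus 0.9 kcal/mol, the span's greatest distance from the median; the margin takes up the spread of the shift: how near a continuum model comes to a real solvent is another matter; with 0.9 kcal/mol of margin on 1.0 kcal/mol, eight cases of ten share the sign of the shift, while its size runs from +0.1 kcal/mol to +1.7 kcal/mol: which way is settled, how far is not. Taking this step as the case, 9.6 kcal/mol plus 1.0 kcal/mol is 10.6 kcal/mol; computed in the conductor-like model of toluene, the barrier is 10.7 kcal/mol, a distance of 0.1 kcal/mol, inside the margin; with nothing added the gap would be 1.1 kcal/mol.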